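Notes to self on the ring closure `C[C:5]#[N+:2][O-:7].O=[N+]([O-])/[CH:6]=[CH:1]/C1CC1>>C[C:5]1=[N:2][O:7][C@@H:1](C2CC2)[C@@H:6]1[N+](=O)[O-]`. On seeing the structures, the forecaster thought of a cycloaddition that closes a ring of five atoms and expected it to run concerted but asynchronous. The forecaster mistakenly pictured C5 as the nucleophilic end of its molecule and O7 as the electrophilic end, though in a nitrile oxide the roles are the reverse. It reasoned, also mistakenly, that the nitro group should make C6 the most electron-deficient alkene carbon, and that C1, which carries the cyclopropyl group, should be the richer position; in fact the nitro group makes the far carbon, C1, the electrophilic one. From those mistaken premises the forecaster inferred that the carbon-carbon contact should run ahead and be the shorter one, while the oxygen-carbon contact should trail and be noticeably longer. For the energy, the forecaster argued that the nitro group would pull down the frontier orbital of the alkene, so that the barrier should come out below that of an unactivated alkene. The forecaster reasoned that the strong release of energy should put the transition state early, and that both new bonds would still be long there.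

Now the bookkeeping from the drawings, before any number. To fix names: partner A is `C[C:5]#[N+:2][O-:7]`, which bears N2, C5 and O7, and partner B is `O=[N+]([O-])/[CH:6]=[CH:1]/C1CC1`, which bears C1 and C6. C5-C6 forms and O7-C1 forms, and these close the ring. In partner A the methyl group sits on C5, N2 carries the formal positive charge and O7 the formal negative one. C5-N2 drops to a double bond in the product. C6-C1 drops to a single bond. The nitro group stays on C6 and the cyclopropyl ring stays on C1, so the product is `C[C:5]1=[N:2][O:7][C@@H:1](C2CC2)[C@@H:6]1[N+](=O)[O-]`, with O7 next to the carbon that bears the cyclopropyl group.

What do the frontier orbitals look like? In the calculation the gap from the HOMO of partner A to the LUMO of partner B at B3LYP-D3(BJ)/def2-SVP, 4.5 eV, is smaller than the gap from the HOMO of partner B to the LUMO of partner A at B3LYP-D3(BJ)/def2-SVP, 8.4 eV. A convention to note once, ahead of any charge: by bond order is meant the Wiberg bond order in the IAO basis, by charge the IAO charge, at B3LYP-D3(BJ)/def2-SVP. Charge moves along with that pairing: partner A has given up 0.03 e of charge at the transition state.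

On to the saddle point itself. It is a proper one, with a single imaginary frequency of 444i cm-1, and the path runs in one stage. The reacting atoms form a ring of five atoms there. The carbon-carbon contact is what I wanted to look at, and the optimised structure has C5-C6 measuring 2.21 Å at the transition state. The forecast of 2.15 Å for C5-C6 was 0.06 Å too short, which counts as a hit. For scale, the finished bond is C5-C6 measuring 1.51 Å at the product end of the path. The oxygen end of partner A comes next, and the same structure shows O7-C1 measuring 2.19 Å at the transition state. As to this second distance, the forecast of 2.45 Å for O7-C1 was 0.26 Å too long. Its end value is O7-C1 measuring 1.46 Å at the product end of the path.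

How far along are the bonds in terms of electrons? At the saddle point the bond order of C5-C6 at the transition state, 0.29, and that of O7-C1, 0.27, are about the same. The bonds of the old frameworks read as C5-N2 with a bond order of 2.13 at the transition state, C6-C1 with a bond order of 1.49 and N2-O7 with a bond order of 1.37. Worth writing down as well is a synchronicity of 1.00 at the transition state. The motion along the imaginary mode is shared out unevenly, though: C5-C6 makes up 69% of the stretching of the two forming bonds in the imaginary mode. Expressed as progress, the two forming bonds have made 30% of their change in bond order on average at the transition state. Where that places the saddle point on the path: the blind forecast that the transition state would be early holds: the transition state is early.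

Energies are left. The convention for them: the level is ωB97M-V/def2-TZVP//B3LYP-D3(BJ)/def2-SVP in the gas phase and the energies are given in enthalpy, unless something else is named; a barrier is counted from the separated molecules. The overall change is a reaction energy in enthalpy between the separate, relaxed molecules of the two sides at ωB97M-V/def2-TZVP//B3LYP-D3(BJ)/def2-SVP in the gas phase that comes to -43.3 kcal/mol. I also want a feel for the medium, and going from the gas phase to the SMD (solvation model based on density) continuum model of toluene at B3LYP-D3(BJ)/def2-SVP, in electronic energy, raises the barrier, counted from the separated molecules, by 2.9 kcal/mol. In the other medium, going from the gas phase to the SMD (solvation model based on density) continuum model of acetonitrile at B3LYP-D3(BJ)/def2-SVP, in electronic energy, raises the barrier, counted from the separated molecules, by 3.4 kcal/mol. The spread over methods is worth keeping in mind for my own estimates, with a barrier in enthalpy above the separated molecules at B3LYP-D3(BJ)/def2-SVP in the gas phase that comes to 6.7 kcal/mol at one end. At the other end stands a barrier in enthalpy above the separated molecules at M06-2X/def2-TZVP//B3LYP-D3(BJ)/def2-SVP in the gas phase that comes to 14.3 kcal/mol. The number that I keep as the reference is a barrier in enthalpy above the separated molecules at ωB97M-V/def2-TZVP//B3LYP-D3(BJ)/def2-SVP in the gas phase that comes to 11.1 kcal/mol. The blind forecast of 13.0 kcal/mol for the barrier in enthalpy above the separated molecules at ωB97M-V/def2-TZVP//B3LYP-D3(BJ)/def2-SVP in the gas phase was 1.9 kcal/mol too high, which counts as a hit.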